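`CC(C)[C@@H:8]1[C:4](=O)[CH:2]=[C:7]1C(F)(F)F`

Of the bonds to be made and broken here, C4-C8 is the one that breaks outright, and no pair of atoms that was unconnected in the reactant ends up joined. Around it, C4-C2 rises to a double bond, C7-C8 rises to a double bond, and C2-C7 drops to a single bond. The whole step, with its reacting atoms labelled, is `CC(C)[C@@H:8]1[C:4](=O)[CH:2]=[C:7]1C(F)(F)F>>CC(C)/[CH:8]=[C:7](\C(F)(F)F)[CH:2]=[C:4]=O`.

The reactant, `CC(C)[C@@H]1C(=O)C=C1C(F)(F)F`, is a four-membered carbocycle: a ring ketone with one carbon-carbon double bond in the ring. In the labelled form, `CC(C)[C@@H:8]1[C:4](=O)[CH:2]=[C:7]1C(F)(F)F`, the ring runs from C4 through C2, C7 and C8 and back to C4. C4 is the carbonyl carbon. C2 carries one hydrogen and is joined by the ring double bond to C7, which bears the trifluoromethyl group. C8 is the one saturated ring atom and the stereocentre; it holds a hydrogen and the isopropyl group and lies between C7 and C4.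

The product, `CC(C)/C=C(/C=C=O)C(F)(F)F`, labelled `CC(C)/[CH:8]=[C:7](\C(F)(F)F)[CH:2]=[C:4]=O`, is an open chain and holds no ring. That chain runs through C8, C7, C2 and C4 from the isopropyl end to the oxygen. Its C4 is the central carbon of a ketene, bound to the oxygen and to C2. C2 keeps its hydrogen and links the ketene to C7. The trifluoromethyl group stays on C7, and the isopropyl group and the hydrogen stay on C8, which is now an alkene carbon and no longer a stereocentre. Each substituent sits on the same carbon in the product as in the reactant. The product as drawn gives C7-C8 a defined geometry, with the isopropyl group on the same side as the trifluoromethyl group and opposite C2.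

For this reaction's class there is a card, counted over 35 reactions that we computed ourselves; as drawn, each is an electrocyclic ring opening of a cyclobutenone to a vinylketene, and each has a path that joins its two ends; all of them are computed here along the path that forms the new stereogenic double bond in the (Z) form, start from a cyclobutenone with a group at position 4, and have an alkyl group as their varied group. Energies are electronic energies at ωB97M-V/def2-TZVP//B3LYP-D3(BJ)/def2-SVP in the gas phase; a barrier counts from the minimum at the reactant end of the path. From 25.5 kcal/mol to 37.3 kcal/mol run the middle eight tenths of the card's barriers; the median of all is 31.8 kcal/mol. Tried on its own members, each left out in turn, the median of the others misses the calculated barrier by 3.9 kcal/mol on the mean; 34% of these estimates lie within two kcal/mol. For this reaction the estimate, the median of the other members, is 32.0 kcal/mol. The barrier from the calculation itself is 29.1 kcal/mol. That lies inside the span of the card's middle eight tenths. The estimate is 2.9 kcal/mol too high; this miss is smaller than the card's mean error, 3.9 kcal/mol. At the saddle point, for C4-C8 eight of ten of the card's reactions have 2.10 Å to 2.17 Å, the card estimates 2.12 Å, and the calculation gives 2.10 Å. As judged by how far its bonds have changed, the saddle point is central.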